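Two bonds have to be made in `CC/[CH:4]=[N+:8](/C)[O-:9].C/[CH:6]=[CH:3]\OC(F)(F)F>>CC[C@H:4]1[N:8](C)[O:9][C@H:3](OC(F)(F)F)[C@@H:6]1C`: C4-C6 and O9-C3. No drawn bond is lost outright. C4-N8 drops to a single bond, and C6-C3 drops to a single bond. C4 carries the ethyl group, N8 and C6 each carry a methyl group, and C3 carries the trifluoromethoxy group. The atoms C4, C6, C3, O9 and N8 close into a ring of five atoms. The step drawn here, read from left to right, is a 1,3-dipolar cycloaddition of a nitrone to an alkene. The transition state of this step is endo, the reference group being the methyl group on C6.

How high is the barrier at this one saddle point? Which kind of energy does that word refer to, and where does the count start? The discussion below keeps the saddle point fixed and moves only the kind of energy and the starting point.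

Throughout this discussion, unless something else is named, barriers are counted from the separated molecules and given in electronic energy, in the gas phase, at ωB97M-V/def2-TZVP//B3LYP-D3(BJ)/def2-SVP. The step has a barrier of 16.4 kcal/mol in electronic energy above the separated molecules at ωB97M-V/def2-TZVP//B3LYP-D3(BJ)/def2-SVP in the gas phase. The first correction is the zero-point energy, and with it the calculation finds a barrier of 17.7 kcal/mol in electronic energy with zero-point energy above the separated molecules at ωB97M-V/def2-TZVP//B3LYP-D3(BJ)/def2-SVP in the gas phase. Enthalpy comes next, and the step shows a barrier of 17.1 kcal/mol in enthalpy above the separated molecules at ωB97M-V/def2-TZVP//B3LYP-D3(BJ)/def2-SVP in the gas phase.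

The free energy of activation is the difference in Gibbs energy between the transition state and the reactants in their standard state, the quantity that enters the rate of a step. The first such figure is a barrier of 31.6 kcal/mol in free energy (harmonic, 1 atm) above the separated molecules at ωB97M-V/def2-TZVP//B3LYP-D3(BJ)/def2-SVP in the gas phase. Changing how the low modes are treated leads to a barrier of 32.0 kcal/mol in free energy (low modes after Grimme, 1 atm) above the separated molecules at ωB97M-V/def2-TZVP//B3LYP-D3(BJ)/def2-SVP in the gas phase. The standard state comes last. Its change leaves the step with a barrier of 29.7 kcal/mol in free energy (harmonic, 1 M) above the separated molecules at ωB97M-V/def2-TZVP//B3LYP-D3(BJ)/def2-SVP in the gas phase. Applied to the other treatment of the low modes, the same change leads to a barrier of 30.1 kcal/mol in free energy (low modes after Grimme, 1 M) above the separated molecules at ωB97M-V/def2-TZVP//B3LYP-D3(BJ)/def2-SVP in the gas phase.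

From where is the barrier counted? All the values so far start from the separated molecules. The two partners also form a complex, a minimum at the reactant end of the path, and that minimum is a starting point of its own. Counted from there, the step has a barrier of 21.5 kcal/mol in electronic energy above the complex of the two partners at ωB97M-V/def2-TZVP//B3LYP-D3(BJ)/def2-SVP in the gas phase. The same complex as zero leads to a barrier of 24.1 kcal/mol in free energy (low modes after Grimme, 1 M) above the complex of the two partners at ωB97M-V/def2-TZVP//B3LYP-D3(BJ)/def2-SVP in the gas phase. The distance between the two zeros is a question of its own. Counted from the complex of the two partners the barrier in electronic energy at B3LYP-D3(BJ)/def2-SVP in the gas phase is 7.6 kcal/mol higher than counted from the separated molecules. The depth of the complex is no sharp number here: in a double-zeta basis close partners borrow each other's basis functions, and that lowers both the complex and the transition state by a few kcal/mol against the separated molecules.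

Where does the path lead? It runs on to `CC[C@@H]1[C@@H](C)[C@@H](OC(F)(F)F)ON1C`, the ring with both new bonds in place. The step has a -33.9 kcal/mol reaction energy in electronic energy between the minima at the two ends of the path at ωB97M-V/def2-TZVP//B3LYP-D3(BJ)/def2-SVP in the gas phase. Beside it stands a -27.7 kcal/mol reaction energy in electronic energy between the minima at the two ends of the path at B3LYP-D3(BJ)/def2-SVP in the gas phase.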